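`CNC(=O)[C:5]([CH2:2][O:8][CH:9]=[CH2:4])=[CH2:6]`

The ring I care about runs C2, C5, C6, C4, C9, O8. Six atoms, and every change sits inside it. I start from `CNC(=O)[C:5]([CH2:2][O:8][CH:9]=[CH2:4])=[CH2:6]`. O8 links the C2 methylene to the vinyl carbon C9. C9 is double-bonded to the terminal methylene C4. On the other side, C2 hangs on C5, and C5 is double-bonded to the methylene C6. C5 also bears the methylamide group, which stays outside the ring.

Now I move the bonds. C4-C6 forms. O8-C2 breaks. C4-C9 drops to a single bond. C9-O8 rises to a double bond, which turns C9 into an aldehyde carbon. C5-C6 drops to a single bond. C2-C5 rises to a double bond. That leaves `CNC(=O)[C:5](=[CH2:2])[CH2:6][CH2:4][CH:9]=[O:8]`. One bond forms, one breaks, four change their order. At the saddle point the reacting atoms form a ring of six atoms, a chair.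

The saddle point and both minima come from an optimisation at B3LYP-D3(BJ)/def2-SVP. All other levels are single points on those geometries. What do I want to know? How high is the barrier at the geometry's own level? What does each other level make of it? What does the dispersion term do?

I fix the convention before any energy: energies are given in electronic energy at B3LYP-D3(BJ)/def2-SVP in the gas phase, unless something else is named, and a barrier is counted from the reactant at its lowest located minimum. For the climb the calculation gives a 26.2 kcal/mol barrier in electronic energy above the reactant at its lowest located minimum at B3LYP-D3(BJ)/def2-SVP in the gas phase.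

Next the barriers, level by level. With the dispersion term left out I find a 29.9 kcal/mol barrier in electronic energy above the reactant at its lowest located minimum at B3LYP/def2-SVP//B3LYP-D3(BJ)/def2-SVP in the gas phase. Then comes a 31.3 kcal/mol barrier in electronic energy above the reactant at its lowest located minimum at M06-2X/6-311+G(d,p)//B3LYP-D3(BJ)/def2-SVP in the gas phase. The next single points yield a 30.6 kcal/mol barrier in electronic energy above the reactant at its lowest located minimum at ωB97X-D/6-311+G(d,p)//B3LYP-D3(BJ)/def2-SVP in the gas phase. The remaining level has a 31.0 kcal/mol barrier in electronic energy above the reactant at its lowest located minimum at ωB97M-V/def2-TZVP//B3LYP-D3(BJ)/def2-SVP in the gas phase.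

Reaction energies get their own look. The geometry's own level shows a -17.8 kcal/mol reaction energy in electronic energy between the separate, relaxed molecules of the two sides at B3LYP-D3(BJ)/def2-SVP in the gas phase. Beside it stands a -16.4 kcal/mol reaction energy in electronic energy between the separate, relaxed molecules of the two sides at B3LYP/def2-SVP//B3LYP-D3(BJ)/def2-SVP in the gas phase. I also note a -16.3 kcal/mol reaction energy in electronic energy between the separate, relaxed molecules of the two sides at M06-2X/6-311+G(d,p)//B3LYP-D3(BJ)/def2-SVP in the gas phase. There is a -19.4 kcal/mol reaction energy in electronic energy between the separate, relaxed molecules of the two sides at ωB97X-D/6-311+G(d,p)//B3LYP-D3(BJ)/def2-SVP in the gas phase as well. Then I have a -17.5 kcal/mol reaction energy in electronic energy between the separate, relaxed molecules of the two sides at ωB97M-V/def2-TZVP//B3LYP-D3(BJ)/def2-SVP in the gas phase.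

Now the shifts, same order. At B3LYP-D3(BJ)/def2-SVP, in electronic energy, the D3(BJ) dispersion term lowers the barrier, counted from the reactant at its lowest located minimum, by 3.7 kcal/mol. Set against B3LYP-D3(BJ)/def2-SVP, M06-2X/6-311+G(d,p)//B3LYP-D3(BJ)/def2-SVP raises the barrier, counted from the reactant at its lowest located minimum, by 5.1 kcal/mol, both in electronic energy in the gas phase. Set against B3LYP-D3(BJ)/def2-SVP, ωB97X-D/6-311+G(d,p)//B3LYP-D3(BJ)/def2-SVP raises the barrier, counted from the reactant at its lowest located minimum, by 4.5 kcal/mol, both in electronic energy in the gas phase. Set against B3LYP-D3(BJ)/def2-SVP, ωB97M-V/def2-TZVP//B3LYP-D3(BJ)/def2-SVP raises the barrier, counted from the reactant at its lowest located minimum, by 4.9 kcal/mol, both in electronic energy in the gas phase.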